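`O=[N+:9]([O-])[C:1]1([C:8](=[O:2])[O-:7])CC(Br)(Br)C1`

Notes to self on one saddle point and the several numbers its barrier can carry. Start with the drawing. C1 is a quaternary ring carbon: it bears the nitro group through N9 and the carboxylate carbon C8, with O2 and O7 on C8. Its other two bonds go to the methylene carbons of the ring. The ring is a four-membered carbocycle. The carbon across from the nitro-bearing centre carries two bromines. In the formal charges, N9 is plus, one nitro oxygen is minus and O7 is minus.

The step as drawn: `O=[N+:9]([O-])[C:1]1([C:8](=[O:2])[O-:7])CC(Br)(Br)C1>>[O:2]=[C:8]=[O:7].[O-][N+:9]([O-])=[C:1]1CC(Br)(Br)C1`.

As drawn, from left to right, this step is a loss of carbon dioxide from a nitroacetate anion.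

Reading the two sides against each other, C8-C1 breaks, and the drawing shows no new bond. O7-C8 rises to a double bond, C1-N9 rises to a double bond, the double bond from N9 to oxygen drops to a single bond, and both nitro oxygens are now drawn minus. The ring and its two bromines come through untouched as drawn.

Questions to keep open: how high is the saddle point for breaking C8-C1, how does that figure move with the level on fixed structures, what does the medium do to it, and where does the step end?

For all of this, energies are given in electronic energy at ωB97M-V/def2-TZVP//B3LYP-D3(BJ)/ma-def2-SVP (with p functions on hydrogen) in a conductor-like polarizable continuum model of water and a barrier is counted from the minimum at the reactant end of the path, unless something else is named; the geometries were optimised in that medium too.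

The calculation puts the saddle point at a 16.9 kcal/mol barrier at ωB97M-V/def2-TZVP//B3LYP-D3(BJ)/ma-def2-SVP (with p functions on hydrogen) in a conductor-like polarizable continuum model of water, in electronic energy, above the minimum at the reactant end of the path.

Now the level of theory, with the structures held fixed. Keeping the structures of the saddle point and of the minima on both sides as B3LYP-D3(BJ)/ma-def2-SVP (with p functions on hydrogen) gave them, the barrier in electronic energy above the minimum at the reactant end of the path in a conductor-like polarizable continuum model of water is 13.6 kcal/mol at B3LYP-D3(BJ)/ma-def2-SVP (with p functions on hydrogen), 15.2 kcal/mol at M06-2X/def2-TZVP, 15.7 kcal/mol at ωB97X-D/def2-TZVP and 16.9 kcal/mol at ωB97M-V/def2-TZVP.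

The medium comes next. These three figures are shifts, each a difference between two settings and a different quantity from the barriers so far. The barrier, counted from the minimum at the reactant end of the path, rises by 4.7 kcal/mol on the way from the gas phase into a conductor-like polarizable continuum model of dichloromethane, at B3LYP-D3(BJ)/ma-def2-SVP (with p functions on hydrogen), both on the geometries optimised in a conductor-like polarizable continuum model of water, in electronic energy. For the second medium, the barrier, counted from the minimum at the reactant end of the path, rises by 5.2 kcal/mol on the way from the gas phase into a conductor-like polarizable continuum model of acetonitrile, at B3LYP-D3(BJ)/ma-def2-SVP (with p functions on hydrogen), both on the geometries optimised in a conductor-like polarizable continuum model of water, in electronic energy. For the medium of the geometries themselves, the barrier, counted from the minimum at the reactant end of the path, rises by 5.3 kcal/mol on the way from the gas phase into a conductor-like polarizable continuum model of water, at B3LYP-D3(BJ)/ma-def2-SVP (with p functions on hydrogen), both on the geometries optimised in a conductor-like polarizable continuum model of water, in electronic energy.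

That leaves the products, carbon dioxide and the ring anion.

The step has a reaction energy of 11.4 kcal/mol at ωB97M-V/def2-TZVP//B3LYP-D3(BJ)/ma-def2-SVP (with p functions on hydrogen) in a conductor-like polarizable continuum model of water, in electronic energy, between the minima at the two ends of the path.

The geometry's own level gives a reaction energy of 9.6 kcal/mol at B3LYP-D3(BJ)/ma-def2-SVP (with p functions on hydrogen) in a conductor-like polarizable continuum model of water, in electronic energy, between the minima at the two ends of the path.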